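The reactant `COc1ccccc1[S@@:7](=[O:9])[S:4][CH3:8]` has three groups on S7: the doubly bonded oxygen O9, the sulfur S4, and a benzene ring. That ring carries a methoxy group on the carbon next to the one bonded to S7. S7 is drawn with a defined configuration. S4 has two neighbours, S7 and the methyl carbon C8, and H8 is one of the three hydrogens of that methyl group. O9 bears no hydrogen in the reactant. The reaction as drawn is `COc1ccccc1[S@@:7](=[O:9])[S:4][CH3:8]>>COc1ccccc1[S:7][OH:9].[S:4]=[CH2:8]`. As drawn, from left to right, this step is a syn elimination of a thiosulfinate over five centres, giving a thiocarbonyl compound and a sulfenic acid. The H8-C8 bond breaks and the new H8-O9 bond forms, which places this hydrogen on the oxygen of the same molecule. The S4-S7 bond breaks, and this separates the reactant into two molecules. C8-S4 rises to a double bond, and S7-O9 drops to a single bond. At the saddle point, H8, O9, S7, S4 and C8 form a ring of five atoms. In the sulfenic acid `COc1ccccc1[S:7][OH:9]`, O9 now bears the former H8, and S7 has two neighbours, the benzene ring and O9. In `[CH2:8]=[S:4]`, C8 bears two hydrogens, and S4 is bonded to C8 alone.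

One level throughout, B3LYP-D3(BJ)/def2-SVP, geometries and harmonic frequencies included; 298.15 K, an ideal gas at 1 atm; in this class one molecule passes through the saddle point; each barrier is taken from the reactant at its lowest located minimum. From electronic to Gibbs free energy a barrier adds three changes: zero-point energy, thermal enthalpy, and entropy times minus the temperature. For this step the calculation gives 17.6 kcal/mol in electronic energy and 14.5 kcal/mol in free energy: its correction is -3.1 kcal/mol. In the 32 steps counted for this class the median correction is -3.3 kcal/mol, four in five from -3.8 kcal/mol to -2.8 kcal/mol; this step's correction lies inside that range. A margin of 0.5 kcal/mol around the electronic barrier less 3.3 kcal/mol took in at least four in five of these steps: keep it for a further step. Checked on this step itself: 14.3 kcal/mol from the rule, 14.5 kcal/mol from the calculation, a distance of 0.2 kcal/mol, inside the margin. The def2-SVP basis is too small for the bonds of oxidised sulfur. With the geometries unchanged, a better level, ωB97M-V/def2-TZVP, gives this step an electronic barrier of 28.5 kcal/mol.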